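Start with the frontier orbitals of this step: `CC(=O)/[CH:5]=[N+:2](\C)[CH2-:7].C/[CH:1]=[CH:6]\C(F)(F)F>>CC(=O)[C@@H:5]1[N:2](C)[CH2:7][C@@H:6](C(F)(F)F)[C@H:1]1C`. Here partner A is `[CH2-:7]/[N+:2](C)=[CH:5]/C(C)=O`, which bears N2, C5 and C7, and partner B is `C/[CH:1]=[CH:6]\C(F)(F)F`, which bears C1 and C6. Partner A has the HOMO of partner A at -5.2 eV at B3LYP-D3(BJ)/def2-SVP and the LUMO of partner A at -1.5 eV at B3LYP-D3(BJ)/def2-SVP. Partner B has the HOMO of partner B at -7.8 eV at B3LYP-D3(BJ)/def2-SVP and the LUMO of partner B at -0.7 eV at B3LYP-D3(BJ)/def2-SVP. Which pairing of filled and empty orbital has the narrower gap? Crossing the two pairs over, the gap from the HOMO of partner B to the LUMO of partner A at B3LYP-D3(BJ)/def2-SVP, 6.3 eV, is larger than the gap from the HOMO of partner A to the LUMO of partner B at B3LYP-D3(BJ)/def2-SVP, 4.5 eV.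

The step drawn here, read from left to right, is a 1,3-dipolar cycloaddition of an azomethine ylide to an alkene.

Now the drawing. C5 carries the acetyl group, N2 carries a methyl group, and C7 is a methylene end. On the other molecule, C1 carries a methyl group and C6 the trifluoromethyl group. Two bonds form, C5-C1 and C7-C6, and nothing breaks as drawn. C1-C6 and C5-N2 each drop to a single bond. The product is a five-membered ring holding one nitrogen.

Open questions for later me: how many stages does the path have, do the two new bonds keep pace, where does the saddle point lie between the two ends, and what does each partner pay to get there?

On the path itself, the path runs in one stage. The transition state is exo, with the acetyl carbonyl group s-cis to the C5-N2 double bond. For everything on bonds and electrons below, by bond order is meant the Wiberg bond order in the IAO basis, by charge the IAO charge, at B3LYP-D3(BJ)/def2-SVP.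

How far apart are the reacting carbons? The saddle point shows C5-C1 at 2.45 Å and C7-C6 at 2.31 Å at the transition state. The yardstick is the other end, with C5-C1 at 1.54 Å at the product end of the path and C7-C6 at 1.56 Å. Back at the transition state, the forming bonds show C5-C1 with a bond order of 0.26 at the transition state and C7-C6 with a bond order of 0.30. Do they keep pace? C5-C1 has covered 25% of the way to its product bond order, and C7-C6 has covered 29% of the way to its product bond order. At the transition state, C7-C6 and C5-C1 are about equally far along, and the calculation has a synchronicity of 0.91 at the transition state. The bonds already present stand at C1-C6 with a bond order of 1.55 at the transition state and C7-N2 with a bond order of 1.39.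

Where does this point lie? The two forming bonds have made 27% of their change in bond order on average, and this is an early transition state.

Which partner gives electrons on the way there? Partner A has given up 0.13 e of charge at the transition state, and partner B has taken up 0.13 e of charge at the transition state.

Now for the energies. The setting, unless another is named: electronic energy, ωB97M-V/def2-TZVP//B3LYP-D3(BJ)/def2-SVP, the gas phase, with a barrier measured from the separated molecules.

What does it cost to bend each partner into shape? Here the electronic distortion energy of partner A at B3LYP-D3(BJ)/def2-SVP in the gas phase, 8.3 kcal/mol, and that of partner B, 7.3 kcal/mol, are about the same. Opposite that cost stands an electronic interaction energy of -19.4 kcal/mol between the two distorted partners at the transition state at B3LYP-D3(BJ)/def2-SVP in the gas phase.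

How high is the climb? The calculation gives a barrier that comes to 0.7 kcal/mol above the separated molecules, in electronic energy at ωB97M-V/def2-TZVP//B3LYP-D3(BJ)/def2-SVP in the gas phase. From the other starting point there is a barrier that comes to 7.1 kcal/mol above the complex of the two partners, in electronic energy at ωB97M-V/def2-TZVP//B3LYP-D3(BJ)/def2-SVP in the gas phase.

Where does the step end? The ring closes with a -63.0 kcal/mol reaction energy between the separate, relaxed molecules of the two sides, in electronic energy at ωB97M-V/def2-TZVP//B3LYP-D3(BJ)/def2-SVP in the gas phase.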